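`[H]/N=[C:7](/N)[CH2:3][O:2][C:4](C)=O`

In the reactant, the acetyl group stands on O2, the methylene carbon C3 links O2 to C7, and C7 bears an imine nitrogen with its hydrogen and an amino group: `[H]/N=[C:7](/N)[CH2:3][O:2][C:4](C)=O>>[O:2]=[CH2:3].[H]/N=[C:7](/N)[C:4](C)=O`. In this step, as in every member of its class, a carbon-carbon bond forms, a carbon-carbon bond breaks, a carbon-oxygen bond breaks and a carbon-oxygen single bond becomes a double bond; the members are steps that start from one molecule, all from two public data sets and recomputed here. In the steps of one class the same bonds change and the same ones share an atom; the members have at most 10 non-hydrogen atoms.

What does each reacting atom carry at the start? C4 is the carbonyl carbon of the ester group, with a methyl group and a doubly bonded oxygen beside O2. O2 is the single-bonded oxygen of that ester group, with C3 and C4 as its two neighbours. C3 bears two hydrogens beside O2 and C7. C7 carries no hydrogen: its three neighbours are the two nitrogens and C3.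

Which bonds change between these atoms? C4-C7 forms. C3-C7 breaks, C4-O2 breaks, and C3-O2 rises to a double bond. These four bonds involve only C3, O2, C4 and C7, and at the saddle point these reacting atoms form a ring of four atoms.

What comes out of the step? Two molecules. One is formaldehyde, with the new double bond between C3 and O2. The other holds the new bond C4-C7: C4 is now a ketone carbon bearing the methyl group, its carbonyl oxygen and C7, and C7 bears C4 in place of C3.

In this class one molecule passes through the saddle point; its barriers here are measured from the minimum at the reactant end of the path, at B3LYP-D3(BJ)/def2-SVP, on that level's own geometries and harmonic frequencies, the gas ideal at 1 atm, 298.15 K. Zero-point energy, thermal enthalpy and entropy all change on the way up; the first two changes, and minus the temperature times the third, make the electronic barrier a free energy of activation. In electronic energy the barrier is 86.5 kcal/mol, in free energy 85.1 kcal/mol: this step's correction comes to -1.4 kcal/mol. 101 steps of the class are counted: their median correction is -2.6 kcal/mol, and four of five run from -4.7 kcal/mol to -1.3 kcal/mol; this step's correction lies inside that range. For a further step of the class: its electronic barrier less 2.6 kcal/mol, margin 2.1 kcal/mol: enough in at least four of five counted steps. The rule's answer for this step is 83.9 kcal/mol, the calculated barrier 85.1 kcal/mol; they part by 1.2 kcal/mol: inside the margin.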